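`C=[C:9](N=C=O)[N+:2]#[C-:3]`

Three groups meet at C9 in `C=[C:9](N=C=O)[N+:2]#[C-:3]>>C=[C:9](N=C=O)[C:3]#[N:2]`: a methylene end held by a double bond, an isocyanate group held through its nitrogen, and an isocyanide group held through N2. This step is classed by the bonds that change in it: a carbon-carbon bond forms and a carbon-nitrogen bond breaks; the other members are steps that start from one molecule, taken from a public data set and computed anew, that share this pattern. The sorting looks at the changing bonds and at which of them share an atom, at nothing beyond in the molecule; the members hold up to 10 non-hydrogen atoms.

What kind of molecule is the reactant? It is a small open chain with seven non-hydrogen atoms and no ring. C9 is an alkene carbon with no hydrogen on it, while its methylene partner carries two hydrogens. The isocyanate group runs from its nitrogen through a central carbon to a terminal oxygen, with a double bond at each side of that carbon.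

How are the reacting atoms arranged? They form a chain of three, with N2 in the middle, C9 at one end and C3 at the other. N2 has the formal positive charge and C3 the formal negative charge, and a triple bond joins them. C3 has N2 as its only neighbour and lies two bonds from C9.

Which bonds change? There are two: C9-N2 breaks and C9-C3 forms. The two-atom group is then attached to C9 by its other end.

What is new in the product, `C=[C:9]([C:3]#[N:2])N=C=O`? The new link is C9-C3, through which C9 now bears a cyano group. C3 stands between C9 and N2, N2 is the terminal atom, and neither carries a formal charge.

Measured from the minimum at the reactant end of the path, the two barriers share one level, B3LYP-D3(BJ)/def2-SVP, which also gave geometries and harmonic frequencies; the gas counts as ideal, 1 atm, 298.15 K; in this class one molecule passes through the saddle point. A Gibbs free energy of activation adds to the electronic barrier the changes in zero-point energy, thermal enthalpy and, times minus the temperature, entropy. In electronic energy the barrier is 39.5 kcal/mol, in free energy 38.1 kcal/mol: this step's correction comes to -1.4 kcal/mol. 135 of this class's steps give a median correction of -1.6 kcal/mol; their middle four fifths span -3.1 kcal/mol to -0.2 kcal/mol; the step told here lies inside that range. With 1.6 kcal/mol taken off, the electronic barrier met the barrier in free energy within 1.5 kcal/mol in at least four of five counted steps; the same serves for a further step of the class. 39.5 kcal/mol less 1.6 kcal/mol leaves 37.9 kcal/mol; computed: 38.1 kcal/mol; the gap, 0.2 kcal/mol, lies inside the margin.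

How often such an estimate holds was counted on some computed cases of the class; for further cases it may hold less often.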